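`COC(=O)C[NH+:3](CC(=O)OC)[BH3-:9].[CH2:5]=[O:1]`

Two bonds have to form, H3-O1 and H9-C5, and two have to break, H3-N3 and B9-H9. In the same step C5-O1 drops to a single bond. The reaction as drawn is `COC(=O)C[NH+:3](CC(=O)OC)[BH3-:9].[CH2:5]=[O:1]>>COC(=O)C[N:3](CC(=O)OC)[BH2:9].[CH3:5][OH:1]`. As drawn, from left to right, this step is a transfer of two hydrogens from an amine borane to a carbonyl group.

The amine borane `[BH3-:9][NH+:3](CC(=O)OC)CC(=O)OC` is built around the bond between N3 and B9. N3 carries H3, B9 and two arms, each a methylene group joined to a methyl ester. As drawn, N3 bears a formal positive charge and B9 a formal negative charge. B9 carries three hydrogens, and H9 is the one named among them. The second reactant, `[CH2:5]=[O:1]`, consists of the carbonyl group of C5 and O1, with two hydrogens on C5. On the right of the arrow, C5 carries the former H9 and O1 carries the former H3 in `[CH3:5][OH:1]`, while the other product, `[BH2:9][N:3](CC(=O)OC)CC(=O)OC`, keeps both ester arms on N3 and has two hydrogens on B9. Neither N3 nor B9 bears a formal charge there. Hydrogen H3 travels from nitrogen to oxygen, and hydrogen H9 travels from boron to carbon. The two ester arms hold no changing bond. Six atoms take part in the bonds that have to form or break: N3, B9, H3, H9, C5 and O1.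

Three things stay open at this point. Where on the path does the transition state lie? How high does it stand? Do the bonds change together or one after the other?

Energies enter the account from here on: the level is B3LYP-D3(BJ)/def2-SVP in the gas phase and the energies are given in electronic energy, unless something else is named; a barrier is counted from the complex of the two partners. Bond orders enter as well: bond orders are Wiberg bond orders in the IAO basis and charges are IAO charges. In the calculation, the transition state comes at 44% of the stretch of the path in which the bonds change. Judged by how far the bond changes have come, the transition state is early. Its height is the next matter. The climb to this saddle point comes out as a barrier of 8.9 kcal/mol in electronic energy above the complex of the two partners at B3LYP-D3(BJ)/def2-SVP in the gas phase. Beside that figure stands a barrier of 12.9 kcal/mol in electronic energy above the complex of the two partners at ωB97M-V/def2-TZVP//B3LYP-D3(BJ)/def2-SVP in the gas phase.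

At the saddle point, H9 comes into view with its two bonds: B9-H9 and H9-C5 are about equally far along at the transition state. H3 also has two bonds at stake: H3-O1 and H3-N3 are about equally far along at the transition state. Across the two hydrogens, H9-C5 is further along than H3-O1 at the transition state, and at the transition state, H3-N3 is less advanced than B9-H9.

Next on the path, the four bonds around H3 and H9 are the ones to watch: at 49% of the stretch of the path in which the bonds change the electronic energy at B3LYP-D3(BJ)/def2-SVP in the gas phase is 7.4 kcal/mol above the complex of the two partners, with H3-O1 at 1.24 Å (bond order 0.42), H9-C5 at 1.28 Å (0.57), H3-N3 at 1.25 Å (0.45), B9-H9 at 1.46 Å (0.38).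

The order of the bond changes comes up now. Along the path the bonds change in one stage. Taken bond by bond at H9, B9-H9 is half changed at 45% of the stretch of the path in which the bonds change, and H9-C5 is half changed at 46% of that stretch. At H3, H3-O1 is half changed at 50% of that stretch, and H3-N3 is half changed at 51% of that stretch.

Then the same four bonds come into view again: at 99% of the stretch of the path in which the bonds change the electronic energy at B3LYP-D3(BJ)/def2-SVP in the gas phase is 13.6 kcal/mol below the complex of the two partners, with H3-O1 at 0.97 Å (bond order 0.80), H9-C5 at 1.11 Å (0.91), H3-N3 at 1.86 Å (0.07), B9-H9 at 2.02 Å (0.05). The point at 99% of that stretch is not the path's end: its energy stands 11.6 kcal/mol above the minimum at the product end of the path. The step as a whole has a reaction energy of -25.2 kcal/mol in electronic energy between the minima at the two ends of the path at B3LYP-D3(BJ)/def2-SVP in the gas phase.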